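`Clc1ccc([SiH2:8][CH2:4][C:9]#[N:5])cc1`

Question: what is the barrier of this silicon shift, and how does its value change with the starting point of the count and with the level of theory?

Si8 bears two hydrogens and a chlorophenyl ring, with the chlorine para to silicon, and its fourth bond goes to the methylene carbon C4. Next to C4 stands C9, the carbon of the cyano group, which ends in N5. The drawn reaction is `Clc1ccc([SiH2:8][CH2:4][C:9]#[N:5])cc1>>Clc1ccc([SiH2:8][N:5]=[C:9]=[CH2:4])cc1`. Comparing the two sides, Si8-N5 forms and Si8-C4 breaks, so the silicon group moves from one end of the three-atom chain to the other. In the same step, C4-C9 rises to a double bond and C9-N5 goes from triple to double. The ring and the hydrogens on silicon keep their bonds, and C4 ends as a terminal methylene group.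

As drawn, from left to right, this step is a 1,3 shift of silicon from carbon to nitrogen in alpha-silyl nitriles.

Three things are open. How high is the saddle point of this shift? From which minimum is that height counted? How does the number move when the energy of the same structures comes from another level?

Unless something else is named, barriers are counted from the reactant at its lowest located minimum and given in electronic energy, in the gas phase, at ωB97M-V/def2-TZVP//B3LYP-D3(BJ)/def2-SVP.

The calculation arrives at a 51.7 kcal/mol barrier at ωB97M-V/def2-TZVP//B3LYP-D3(BJ)/def2-SVP in the gas phase, in electronic energy, above the reactant at its lowest located minimum.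

The drawn step starts from one molecule, so the count begins at a minimum of that molecule. The path has a minimum at its reactant end, and this is a starting point of its own. That end of the path yields a 51.7 kcal/mol barrier at ωB97M-V/def2-TZVP//B3LYP-D3(BJ)/def2-SVP in the gas phase, in electronic energy, above the minimum at the reactant end of the path.

Now the level of theory, with the geometries held as they are. One set of structures, the saddle point and the minima on both sides as optimised at B3LYP-D3(BJ)/def2-SVP, gives a barrier in electronic energy above the reactant at its lowest located minimum in the gas phase of 54.6 kcal/mol at B3LYP-D3(BJ)/def2-SVP, 51.9 kcal/mol at B3LYP-D3(BJ)/def2-TZVP, 53.4 kcal/mol at M06-2X/6-311+G(d,p), 49.7 kcal/mol at PBE0-D3(BJ)/def2-TZVP and 51.7 kcal/mol at ωB97M-V/def2-TZVP. Each of three levels can then be set against the level of the geometries themselves. For the larger basis, going from B3LYP-D3(BJ)/def2-SVP to B3LYP-D3(BJ)/def2-TZVP//B3LYP-D3(BJ)/def2-SVP, in electronic energy in the gas phase, lowers the barrier, counted from the reactant at its lowest located minimum, by 2.7 kcal/mol. Next, going from B3LYP-D3(BJ)/def2-SVP to M06-2X/6-311+G(d,p)//B3LYP-D3(BJ)/def2-SVP, in electronic energy in the gas phase, lowers the barrier, counted from the reactant at its lowest located minimum, by 1.2 kcal/mol. Finally, going from B3LYP-D3(BJ)/def2-SVP to PBE0-D3(BJ)/def2-TZVP//B3LYP-D3(BJ)/def2-SVP, in electronic energy in the gas phase, lowers the barrier, counted from the reactant at its lowest located minimum, by 4.9 kcal/mol.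

Where does the shift lead, once the silicon stands on N5?

The step has a 10.3 kcal/mol reaction energy at ωB97M-V/def2-TZVP//B3LYP-D3(BJ)/def2-SVP in the gas phase, in electronic energy, between the minima at the two ends of the path.

The path shows an 8.8 kcal/mol reaction energy at B3LYP-D3(BJ)/def2-SVP in the gas phase, in electronic energy, between the minima at the two ends of the path.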